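What could a forecaster see here, and what was hidden? Visible were the two drawn structures, `CC[O+]=[C-:1][O:5][CH2:7]O` and `CCO[C:1](=[O:5])[CH2:7]O`, the bonds that change and the method to be used. Hidden was every number of the calculation. In the drawn reactant C1 carries a formal negative charge and is bonded to two oxygen atoms, one of them O5, and O5 is bonded to the methylene carbon C7, which also bears a hydroxyl group. Between reactant and product O5-C7 breaks and C1-C7 forms. The three reacting atoms make a ring of three at the saddle point.

What did the forecaster make of this? The forecaster reasoned that C1 is a carbene-type carbon stabilised by both of its alkoxy groups, so that disturbing this stabilisation should cost energy. It reasoned that C7 would shift from O5 to C1 through a three-centre arrangement with poor orbital overlap. The forecaster thought that the hydroxyl group on C7 could support some positive character on the migrating carbon, and it expected this to trim the barrier. The forecaster judged the product to be much more stable than the reactant, and from this it inferred that the transition state should be early. It expected the forming bond to be long and only partly made, and it expected the breaking bond to be stretched but not gone.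

What has to be known to test this? The geometry comes before anything else. The calculation finds O5-C7 at 1.44 Å in the reactant as the data set optimised it, and it finds C1-C7 at 1.51 Å in the product as the data set optimised it. Against these two reference lengths, the saddle point shows 1.95 Å for O5-C7 and 2.05 Å for C1-C7 at the transition state. The saddle point has a single imaginary frequency of 759i cm-1.

Lengths alone do not say how much bonding remains. A word on the measures used: the bond orders are of Wiberg's kind, in the IAO basis and the charges are IAO charges, at B3LYP-D3(BJ)/def2-SVP on the data set's geometries. The calculation gives O5-C7 with a bond order of 0.29 at the transition state and C1-C7 with a bond order of 0.41. The third side of the ring appears as C1-O5 with a bond order of 1.57. On how much of each change is made: O5-C7 stands at 72% of its change in bond order, and C1-C7 stands at 42% of its change in bond order. On the pair: at the transition state, O5-C7 is further along than C1-C7. As an average, the two forming and breaking bonds have made 57% of their change in bond order on average at the transition state.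

Does charge build up on the migrating carbon? The calculation puts 0.16 e on C7 in the reactant as the data set optimised it, beside 0.13 e on C7 at the transition state. For the oxygen it gives -0.32 e on O5 in the reactant as the data set optimised it, beside -0.50 e on O5 at the transition state.

How high is the saddle point, and counted from where? The convention must be fixed before any energy is named: barriers are counted from the reactant as the data set optimised it; unless something else is named they are given in electronic energy, in the gas phase, at ωB97X-D3/def2-TZVP. The energies at ωB97X-D3/def2-TZVP are those of the data set of Grambow, Pattanaik and Green; the set checked that the motion of the imaginary mode fits the bonds that change and reports no path followed down from the saddle point; bond orders, charges and any energy named at B3LYP-D3(BJ)/def2-SVP are ours, on the data set's geometries. The data set lists this step in the opposite direction: the side told here as the reactant is the one that it lists as the product, and the barrier told here is counted from the data set's own energies of the saddle point and of that side. With that fixed, the calculation gives a barrier in electronic energy at ωB97X-D3/def2-TZVP in the gas phase (above the reactant as the data set optimised it) that comes to 48.6 kcal/mol. For the two sides it gives a reaction energy in electronic energy at ωB97X-D3/def2-TZVP in the gas phase (between the two sides as the data set optimised them) that comes to -53.1 kcal/mol. The way back meets a reverse barrier in electronic energy at ωB97X-D3/def2-TZVP in the gas phase (above the product as the data set optimised it) that comes to 101.7 kcal/mol.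

Now the verdicts, item by item. On the breaking bond: the blind forecast of 1.85 Å for O5-C7 at the transition state was 0.10 Å too short, which counts as a hit. On the forming bond: the forecast of 2.05 Å for C1-C7 was exactly right, which counts as a hit. On the position of the saddle point: the blind forecast that the transition state would be early does not hold: the saddle point is central. On the barrier: the blind forecast of 33.0 kcal/mol for the barrier in electronic energy at ωB97X-D3/def2-TZVP in the gas phase (above the reactant as the data set optimised it) was 15.6 kcal/mol too low.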